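What is the barrier of this step, when one saddle point can be quoted as so many different numbers?

Let us go slowly and begin with the drawing, because everything else rests on it. Here is the step as drawn: `[CH2:7]=[NH+:2][CH2-:8].CC(C)/[CH:3]=[CH:4]/C>>CC(C)[C@@H:3]1[CH2:8][NH:2][CH2:7][C@H:4]1C`. C3 carries an isopropyl group and C4 carries a methyl group, and these two carbons share the alkene double bond. C7 and C8 are bare methylene ends on either side of N2, which bears a hydrogen and the formal positive charge, while C8 bears the formal negative charge. C7-C4 and C8-C3 are the new bonds, and C7-N2 and C4-C3 each drop to a single bond. The product is a ring of five atoms.

As drawn, from left to right, this step is a 1,3-dipolar cycloaddition of an azomethine ylide to an alkene.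

Now, what might one guess from these structures alone? The forecaster reasoned that the dipole would be extremely reactive toward an unactivated alkene, so the intrinsic barrier should be quite low. The forecaster reasoned that the alkyl groups would offer no electronic activation and should raise the barrier slightly above that of a bare ethylene partner. The forecaster reasoned that two pi bonds becoming two carbon-carbon sigma bonds should make the step strongly downhill. It thought the branched groups would trim the energy released slightly.

To put numbers on the step, unless something else is named, an energy here is an electronic energy at ωB97M-V/def2-TZVP on geometries from B3LYP-D3(BJ)/def2-SVP in the gas phase, and a barrier is counted from the separated molecules. The calculation gives a barrier of 3.2 kcal/mol in electronic energy above the separated molecules at ωB97M-V/def2-TZVP//B3LYP-D3(BJ)/def2-SVP in the gas phase. The blind forecast of 9.0 kcal/mol for the barrier in electronic energy above the separated molecules at ωB97M-V/def2-TZVP//B3LYP-D3(BJ)/def2-SVP in the gas phase came out 5.8 kcal/mol too high.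

That is only the bare electronic number, so let us walk through the other kinds of energy in turn. Zero-point energy is the vibrational energy that a molecule keeps even at absolute zero. Next comes a barrier of 5.1 kcal/mol in electronic energy with zero-point energy above the separated molecules at ωB97M-V/def2-TZVP//B3LYP-D3(BJ)/def2-SVP in the gas phase. Thermal terms then bring a barrier of 4.2 kcal/mol in enthalpy above the separated molecules at ωB97M-V/def2-TZVP//B3LYP-D3(BJ)/def2-SVP in the gas phase. For free energy the step has a barrier of 17.1 kcal/mol in free energy (harmonic, 1 atm) above the separated molecules at ωB97M-V/def2-TZVP//B3LYP-D3(BJ)/def2-SVP in the gas phase. A different vibrational treatment yields a barrier of 17.5 kcal/mol in free energy (low modes after Grimme, 1 atm) above the separated molecules at ωB97M-V/def2-TZVP//B3LYP-D3(BJ)/def2-SVP in the gas phase. The standard state is the last thing to vary, and it yields a barrier of 15.2 kcal/mol in free energy (harmonic, 1 M) above the separated molecules at ωB97M-V/def2-TZVP//B3LYP-D3(BJ)/def2-SVP in the gas phase. Its counterpart is a barrier of 15.6 kcal/mol in free energy (low modes after Grimme, 1 M) above the separated molecules at ωB97M-V/def2-TZVP//B3LYP-D3(BJ)/def2-SVP in the gas phase.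

So far every count began at the separated molecules. You may also start where the two partners have already come together, at the minimum on the reactant end of the path. That zero yields a barrier of 6.2 kcal/mol in electronic energy above the complex of the two partners at ωB97M-V/def2-TZVP//B3LYP-D3(BJ)/def2-SVP in the gas phase. The same zero also carries a barrier of 11.8 kcal/mol in free energy (harmonic, 1 atm) above the complex of the two partners at ωB97M-V/def2-TZVP//B3LYP-D3(BJ)/def2-SVP in the gas phase. Counted from the complex of the two partners the barrier in electronic energy at B3LYP-D3(BJ)/def2-SVP in the gas phase is 4.0 kcal/mol higher than counted from the separated molecules. The depth of the complex is no sharp number here: in a double-zeta basis close partners borrow each other's basis functions, and that lowers both the complex and the transition state by a few kcal/mol against the separated molecules.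

Finally, let us see where the step leads. The step has a -72.1 kcal/mol reaction energy in electronic energy between the separate, relaxed molecules of the two sides at ωB97M-V/def2-TZVP//B3LYP-D3(BJ)/def2-SVP in the gas phase. The path has a -68.2 kcal/mol reaction energy in electronic energy between the minima at the two ends of the path at ωB97M-V/def2-TZVP//B3LYP-D3(BJ)/def2-SVP in the gas phase. The same path also has a -59.9 kcal/mol reaction energy in electronic energy between the minima at the two ends of the path at B3LYP-D3(BJ)/def2-SVP in the gas phase. The blind forecast of -58.0 kcal/mol for the reaction energy in electronic energy between the separate, relaxed molecules of the two sides at ωB97M-V/def2-TZVP//B3LYP-D3(BJ)/def2-SVP in the gas phase came out 14.1 kcal/mol too high.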